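Note to self: begin at the reactant end of the path, before any bond has started to change, with the reaction as drawn: `C[Si](C)(C)CC[c:5]1[n:1][n:3][n:6](C)[n:8]1>>C[Si](C)(C)CC[C:5]#[N+:8][N-:6]C.[N:3]#[N:1]`. As drawn, from left to right, this step is a loss of dinitrogen from a 2,5-disubstituted tetrazole to a nitrile imine.

The reactant on its own is `C[n:6]1[n:3][n:1][c:5](CC[Si](C)(C)C)[n:8]1`, a five-membered ring of one carbon and four nitrogens. Walk round it by the labels: C5 is bonded to N1 and N8, N1 to N3, N3 to N6, and N6 to N8. Every atom of that ring is a reacting atom here, which is worth writing down. The ring bears two substituents, and they stand on C5 and N6, the two atoms that each lose a ring neighbour. N6 carries a methyl group. C5 carries a two-carbon chain: a methylene on the ring carbon, a second methylene, then a trimethylsilyl group, so two methylene carbons separate silicon from C5. N1, N3 and N8 carry no substituent at all.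

Now the changes, read off the two sides. C5-N1 breaks and N6-N3 breaks, and both belong to this one step. No new bond forms between atoms that were apart in the reactant. The other three ring bonds stay. N1 and N3 leave as a unit, the dinitrogen `[N:3]#[N:1]`, with N3-N1 drawn as a triple bond. C5, N8 and N6 stay joined as an open chain, the nitrile imine `C[Si](C)(C)CC[C:5]#[N+:8][N-:6]C`, with C5-N8 drawn as a triple bond.

Charges as drawn: the reactant carries none. In the nitrile imine, N8 has a formal plus and N6 a formal minus, which cancel. Neighbour count on the product side: C5 has two, N8 and the chain's methylene; N8 has two, C5 and N6; N6 has two, N8 and the methyl carbon; N1 and N3 have one each, the other nitrogen. The methyl group stays on N6 and the silyl chain stays on C5 throughout. One molecule on the left, two on the right.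

At B3LYP-D3(BJ)/def2-SVP in the gas phase: electronic energies, counted from the minimum at the reactant end of the path; a bond's progress is the share made of its change in Wiberg bond order between the path's two ends. This step's barrier is 45.1 kcal/mol and its reaction energy +26.1 kcal/mol. The saddle point in numbers: C5-N1 1.83 Å (bond order 0.51) and N6-N3 2.10 Å (bond order 0.37). On the mean the two breaking bonds have come 68% of their way at the saddle point; the 74 steps of its class computed alike show a median of 68%, eight of ten between 67% and 71%: this step lies at that median. These steps split at their median reaction energy, +20.4 kcal/mol: the less uphill half has its saddle points at a median of 68%, the other half at 69%: within a point of each other: in this class the two halves do not part; this step is of the more uphill half. The 87 classes computed alike, cut in three by their median reaction energies: in the most downhill third (-107.9 kcal/mol to -31.5 kcal/mol) the classes' saddle points lie at a median of 27%, in the middle third at 39%, in the third at the uphill end (-9.5 kcal/mol to +39.7 kcal/mol) at 51%; this step's class, at +20.4 kcal/mol, is of the last third; for related steps textbooks know this direction, the more downhill the earlier the saddle point, as the Hammond postulate. A next step of this step's class has 3 points to allow for around the class's median: eight of ten or more of its steps keep within that.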